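`[Pd+:5]<-1([C@@H:3](C(OC)=O)[CH2:6]c2cncc(n2)C(Nc2sc(C)cn2)=O)<-[P:2](CCC[P:1]1(c1ccccc1)c1ccccc1)(c1ccccc1)c1ccccc1`

Next to Pd5 I find P1 and P2, each with phenyl rings, joined by a chain of carbons. C3 is bonded to Pd5 and carries a methyl ester. C6 is bonded to C3 and carries H6 and a pyrazine ring. That ring bears an amide leading to a methylthiazole. I write out the step. `[Pd+:5]<-1([C@@H:3](C(OC)=O)[CH2:6]c2cncc(n2)C(Nc2sc(C)cn2)=O)<-[P:2](CCC[P:1]1(c1ccccc1)c1ccccc1)(c1ccccc1)c1ccccc1>>[PdH+:5]<-1<-2(<-[P:1](c3ccccc3)(CCC[P:2]2(c2ccccc2)c2ccccc2)c2ccccc2)<-[CH:6](=[CH:3]1C(OC)=O)c1nc(C(Nc2ncc(s2)C)=O)cnc1` What happens here is a beta-hydride elimination at cationic palladium. In the starting complex Pd5 bears bis(diphenylphosphino)propane. Behind energies and coordinates stands the neural network potential OrbMol v2. At the start H6 and C6 are held by Pd5 in an agostic contact, which the drawing omits. In the drawing Pd5-H6 forms while C6-H6 breaks; C6 joins Pd5 as part of the bound alkene. The system holds a single positive charge in all, and no counterion was included.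

The forecaster saw a note on the starting form, the drawing and the kind of step, and no number. It judged the start well advanced along the path, with the electron-poor cationic Pd5 already pulling on H6, so it looked for a small barrier. It allowed a little extra for the ester on C3, which tightened the metal-carbon bond and left a poor alkene, and for the electron-poor pyrazine on C6, which made H6 a weaker donor. The wide bite of the diphosphine crowded the plane, but it reckoned that start and saddle shared that strain. With the hydride opposite a phosphine and a poor alkene beside it, it placed the end modestly uphill of the start. A slightly uphill step pointed to a late saddle, so it pictured Pd5-H6 as almost a finished hydride bond and C6-H6 as substantially broken.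

Now the calculation. OrbMol v2 was fitted to ωB97M-V/def2-TZVPD, and a small network trained at this level on like steps corrected its electronic energies. The electronic energies hold no zero-point energy, and a hydrogen moves in this step. Gas-phase electronic energy is meant, counted from the starting form, unless said otherwise. I read a barrier of 5.5 kcal/mol in electronic energy. The path began from a single starting conformer. The guess for the barrier in electronic energy, 6.0 kcal/mol, came out 0.5 kcal/mol too high. Next I note a barrier that comes to 4.1 kcal/mol in free energy (298 K, one atmosphere, Grimme's treatment of low modes). The thermal terms were taken from the potential without the correction.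

Now the end of the step. The second minimum sits 3.4 kcal/mol above the first in electronic energy. On end minus start in electronic energy the forecaster named 4.0 kcal/mol, which is 0.6 kcal/mol too high. In free energy at 298 K, the end minus the start is 2.9 kcal/mol. In one direction, forward or back, the barrier is near the error of the method. Which atom faces which? At the start C3 stands across Pd5 from P1, at the end the former H6 from P2, and no rearranged form was computed. How does the alkene sit? The bound alkene ends with its two groups on opposite sides of the double bond.

I follow H6 next. In the starting form C6-H6 is 1.17 Å, at the top of the barrier 1.71 Å. The forecast of 1.50 Å for C6-H6 in the transition structure lay 0.21 Å too short. At the top of the barrier Pd5-H6 is 1.59 Å, in the final form 1.57 Å. The guess of 1.62 Å for Pd5-H6 at the saddle ended up 0.03 Å too long. I turn to the carbons on the metal. In the starting form Pd5-C6 is 2.34 Å, at the top of the barrier 2.25 Å. Pd5-C3 is 2.16 Å at the top of the barrier, against 2.05 Å in the starting form and 2.28 Å in the final form. C3-C6 comes to 1.41 Å at the top of the barrier, against 1.50 Å in the starting form and 1.37 Å in the final form. Last I check the phosphorus atoms. Pd5-P2 runs from 2.25 Å in the starting form to 2.33 Å at the top of the barrier and to 2.36 Å in the final form. Pd5-P1 moves from 2.34 Å in the starting form to 2.28 Å at the top of the barrier and to 2.25 Å in the final form.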